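In `O=[N+]([O-])c1cccc([C:6]2=[CH:4][CH:10]=[CH:8][CH2:5][S:1](=O)(=O)[CH2:9]2)c1>>O=[N+]([O-])c1cccc([C:6](/[CH:4]=[CH:10]\[CH:8]=[CH2:5])=[CH2:9])c1.O=[S:1]=O` the bonds to deal with are C5-S1 and C9-S1: both break, and no atom picks up a new partner. As drawn, from left to right, this step is a cheletropic loss of sulfur dioxide from a 2,7-dihydrothiepine 1,1-dioxide to a hexa-1,3,5-triene whose middle double bond is cis along the chain. Reading the starting material as a synthetic chemist, I see a seven-membered ring of six carbons and one sulfur. S1 carries two doubly bonded oxygens and sits between two methylene carbons, C5 and C9. From C5 the ring runs on to C8, which is double-bonded to C10; C10 is singly bonded to C4, which is double-bonded to C6, and C6 closes the ring through a single bond to C9. C4, C8 and C10 each carry one hydrogen. C6 carries none; its substituent is a phenyl ring with a nitro group meta to the point of attachment. Five carbon-carbon bonds in the ring change on the way to the products. C5-C8, C10-C4 and C6-C9 each rise to a double bond, while C8-C10 and C4-C6 each drop to a single bond. The organic product has no seven-membered ring: it is an open chain of six carbons, with C5 and C9 now terminal methylene carbons and the aryl group on C6, a carbon that is now double-bonded to C9. S1 leaves with its two oxygens as sulfur dioxide, bonded to no carbon. One level throughout, B3LYP-D3(BJ)/def2-SVP, geometries and harmonic frequencies included; 298.15 K, an ideal gas at 1 atm; in this class one molecule passes through the saddle point; each barrier is taken from the reactant at its lowest located minimum. To the electronic barrier are added the changes in zero-point energy and thermal enthalpy and the entropy term, which is minus the temperature times the change in entropy. This step has an electronic barrier of 21.2 kcal/mol; in free energy it stands at 17.3 kcal/mol: a correction of -3.9 kcal/mol. The entropy term alone comes to -1.8 kcal/mol: a single molecule keeps its translation and nearly all its rotation on the way to the saddle point. -4.0 kcal/mol is the median correction over 109 of the class's steps, and -4.7 kcal/mol to -3.1 kcal/mol holds four in five of them; the step told here lies inside that range. With 4.0 kcal/mol taken off, the electronic barrier met the barrier in free energy within 0.9 kcal/mol in at least four of five counted steps; the same serves for a further step of the class. Applied here the rule yields 17.2 kcal/mol, the calculation 17.3 kcal/mol; that leaves 0.1 kcal/mol, which is inside the margin.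

How often such an estimate holds was counted on some computed cases of the class; for further cases it may hold less often.

This step's electronic barrier is better taken from ωB97M-V/def2-TZVP, which on the same geometries gives 38.2 kcal/mol.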